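`C[CH:3]=[N+:2]=[N-:6].Clc1ccccc1C[C:8]#[CH:5]>>C[C@@H:3]1[N:2]=[N:6][C:8](Cc2ccccc2Cl)=[CH:5]1`

`C[CH:3]=[N+:2]=[N-:6].c1cc(C[C:8]#[CH:5])co1>>C[C@@H:3]1[N:2]=[N:6][C:8](Cc2ccoc2)=[CH:5]1`

Each of the two reactions drawn here, read from left to right, is a 1,3-dipolar cycloaddition of a diazo compound to an alkyne.

The single change between the two structures stands on the alkyne: the 2-chlorophenyl member carries a 2-chlorophenyl group where the 3-furyl member carries a 3-furyl group. In each member this group is bonded to a methylene carbon, and that methylene carbon is bonded to C8, the internal carbon of a terminal alkyne. The changed group stands on no reacting atom and next to none: the methylene carbon lies between it and C8. The 2-chlorophenyl group is a benzene ring with chlorine on the carbon adjacent to the ring carbon that holds the methylene. The 3-furyl group is a five-membered ring with one oxygen, attached through a carbon that is not bonded to the oxygen. The other reactant in both members is diazoethane: C3 bears a methyl group and one hydrogen, N2 a formal positive charge, N6 a formal negative charge. C5 is the terminal alkyne carbon and bears a hydrogen. Two bonds form in each reaction, C3-C5 and N6-C8. No bond breaks as drawn. C3-N2 drops to a single bond, and C5-C8 drops to a double bond. Each product is a five-membered ring of C3, N2, N6, C8 and C5 with no formal charges, holding a double bond between N2 and N6. C3 is a stereocentre bearing the methyl group and a hydrogen. C8 bears the methylene carbon with the group of its member.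

The barriers are given in electronic energy, in the gas phase; one set of geometries, from B3LYP-D3(BJ)/def2-SVP, serves both levels; either member's barrier starts from the separated molecules; no lower barrier is named where the two lie within 1.0 kcal/mol. At B3LYP/def2-SVP the calculation gives 17.5 kcal/mol for the 2-chlorophenyl member and 16.4 kcal/mol for the 3-furyl member, a gap of 1.1 kcal/mol with the 3-furyl member as the lower. The barriers at B3LYP-D3(BJ)/def2-SVP are 11.6 kcal/mol for the 2-chlorophenyl member and 10.9 kcal/mol for the 3-furyl member; at 0.7 kcal/mol apart the two are too close to call. The barriers move by -5.9 kcal/mol for the 2-chlorophenyl member and by -5.5 kcal/mol for the 3-furyl member between B3LYP/def2-SVP and B3LYP-D3(BJ)/def2-SVP; with its sign, as the 3-furyl member's barrier less the 2-chlorophenyl member's, the gap reads -1.1 kcal/mol and then -0.7 kcal/mol: a move of 0.4 kcal/mol. For the 407 pairs counted in this class, which 380 reactions make up, 7.0 kcal/mol is the median size of a barrier's move and 0.7 kcal/mol that of a gap's; eight of ten gaps move by 1.7 kcal/mol or less; counted over the 283 pairs whose gap is called at B3LYP/def2-SVP: the same order at B3LYP-D3(BJ)/def2-SVP in 221, the other order in 13, too close to call in 49; this pair is among those counted. Should a further pair of this class come up, take the gap at B3LYP/def2-SVP as the estimate of the gap at B3LYP-D3(BJ)/def2-SVP, usually to within 1.7 kcal/mol; a barrier by itself moves by 7.0 kcal/mol in the median, at least twice as far as a gap (0.7 kcal/mol); these numbers are on the change of level alone, not on how true either level is. This pair's gap moves by 0.4 kcal/mol, within the allowance of 1.7 kcal/mol; the order of the two is called at B3LYP/def2-SVP and too close to call at B3LYP-D3(BJ)/def2-SVP.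

How often such an estimate holds was counted on some computed cases of the class; for further cases it may hold less often.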